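Drawn reaction first: `N([C@](c1ccccc1)(C)C(NCC=C)=O)(C[CH:9]=[CH2:4])C(=O)c1cccnc1.[O-:3][N+:2]#[C:5]c1ccc(F)cc1>>c1cc(F)ccc1[C:5]1[CH2:4][C@H:9]([O:3][N:2]=1)CN([C@](C)(C(NCC=C)=O)c1ccccc1)C(=O)c1cccnc1`.

Reading the left side: the substrate has two allyl arms. One sits on the secondary amide nitrogen and looks the same on both sides of the arrow. The other sits on the tertiary amide nitrogen, the one that also carries the pyridine carbonyl group, and its alkene carbons are labelled C9 and C4, with C4 as the terminal methylene. The second molecule is the fluorophenyl nitrile oxide, with the atoms C5, N2 and O3 in a row and the ring on C5. The right side shows one molecule with a new five-membered ring. C4-C5 and C9-O3 are the new bonds, and C9-C4 drops to a single bond. In the product, C5 bears the fluorophenyl ring and is doubly bonded to N2, and N2 is singly bonded to O3.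

The reaction is a cycloaddition of a nitrile oxide to a terminal alkene.

The forecaster had the structures, the bonds that change, the method and the questions, but no number. It reasoned that the alkene would be unactivated and would offer no strong donor or acceptor help. The forecaster thought the para-fluoro group would change the dipole only slightly. It concluded that the barrier should resemble that of a simple aryl nitrile oxide adding to propene. The forecaster expected the phenyl, pyridine and amide groups of the large substrate to make contacts with the fluorophenyl ring and the polar nitrile oxide at the saddle point. It reasoned that these contacts would bring the barrier below that simple case. The forecaster expected C4-C5 to be the shorter forming bond because C4 would be unhindered and C5 would have to bend from linear. It expected C9-O3 to be the longer one at the substituted carbon, despite the smaller radius of oxygen.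

A neural network potential named OrbMol v2 supplied the structures and energies. The potential stands in for ωB97M-V/def2-TZVPD. A small network taught on similar steps at the potential's target DFT level corrected both geometries and energies. For these notes, values are gas-phase electronic energy, measured from the separate molecules.

For the step overall, the computation returns an energy of reaction of -50.5 kcal/mol between the isolated, relaxed molecules of the two sides. The climb to the saddle point comes out as a barrier of 11.3 kcal/mol. The blind forecast of 8.0 kcal/mol for the barrier lies 3.3 kcal/mol under the calculated value. The path was traced from a single initial conformer.

Next, the electronic picture. Bond orders (Wiberg) and charges stem from GFN2-xTB. On the two molecules, the substrate has given up electron density at the transition state, and the fluorophenyl nitrile oxide has taken up electron density at the transition state. The two new bonds show a bond order of 0.27 for C4-C5 at the transition state and a bond order of 0.18 for C9-O3. Within the reacting units, the computation yields a bond order of 1.69 for C9-C4, a bond order of 2.06 for C5-N2 and a bond order of 1.38 for N2-O3.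

For reference, the new ring has C4-C5 at 1.50 Å at the product end of the path and C9-O3 at 1.45 Å at the end of the path.

Now the distances: the optimised structure shows a C4-C5 length of 2.16 Å in the transition structure. The guess of 2.25 Å for C4-C5 is 0.09 Å longer than the calculated value. The carbon-oxygen contact comes out with C9-O3 measuring 2.31 Å at the saddle point. The guess of 2.40 Å for C9-O3 is 0.09 Å longer than the calculated value.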